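I look at the groups first. In `CC[N+:3](=[CH2:4])[O-:7]`, C4 carries two hydrogens and nothing else. N3 carries an ethyl group and bears the formal positive charge, and O7 bears the formal negative charge. In `COCC[C:1]#[CH:6]`, C6 is the terminal alkyne carbon with its hydrogen. C1 carries a chain of two methylene groups that ends in a methoxy group.

Now the whole step: `CC[N+:3](=[CH2:4])[O-:7].COCC[C:1]#[CH:6]>>CC[N:3]1[CH2:4][C:1](CCOC)=[CH:6][O:7]1`. C4-C1 forms. O7-C6 forms. C4-N3 drops to a single bond, and C1-C6 drops to a double bond. The product ring has five atoms: N3, C4, C1, C6 and O7.

The step drawn here, read from left to right, is a 1,3-dipolar cycloaddition of a nitrone to an alkyne.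

What would a forecaster make of the climb? The forecaster reasoned that the alkyne carried no activation. It judged the nitrone a modest nucleophile. It reasoned that the open methylene end should ease the approach. For the energy released, the forecaster reasoned that trading a triple bond for a double bond and two new single bonds should pay well. It thought the weak nitrogen-oxygen single bond and the enol ether double bond should temper that gain.

Now I fix the convention. The setting, unless another is named: electronic energy, ωB97M-V/def2-TZVP//B3LYP-D3(BJ)/def2-SVP, the gas phase, with a barrier measured from the separated molecules.

The calculation finds a barrier that comes to 15.9 kcal/mol above the separated molecules, in electronic energy at ωB97M-V/def2-TZVP//B3LYP-D3(BJ)/def2-SVP in the gas phase. The blind forecast of 17.0 kcal/mol for the barrier in electronic energy above the separated molecules at ωB97M-V/def2-TZVP//B3LYP-D3(BJ)/def2-SVP in the gas phase turned out 1.1 kcal/mol too high, which counts as a hit.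

I go on to the other kinds of energy. Zero-point energy is the energy of vibration that every molecule keeps even in its lowest state. With it I get a barrier that comes to 17.5 kcal/mol above the separated molecules, in electronic energy with zero-point energy at ωB97M-V/def2-TZVP//B3LYP-D3(BJ)/def2-SVP in the gas phase. Enthalpy comes next, as a barrier that comes to 16.8 kcal/mol above the separated molecules, in enthalpy at ωB97M-V/def2-TZVP//B3LYP-D3(BJ)/def2-SVP in the gas phase.

Now free energy. The harmonic treatment gives a barrier that comes to 30.4 kcal/mol above the separated molecules, in free energy (harmonic, 1 atm) at ωB97M-V/def2-TZVP//B3LYP-D3(BJ)/def2-SVP in the gas phase. The low-mode treatment gives a barrier that comes to 31.1 kcal/mol above the separated molecules, in free energy (low modes after Grimme, 1 atm) at ωB97M-V/def2-TZVP//B3LYP-D3(BJ)/def2-SVP in the gas phase. The other standard state gives a barrier that comes to 28.5 kcal/mol above the separated molecules, in free energy (harmonic, 1 M) at ωB97M-V/def2-TZVP//B3LYP-D3(BJ)/def2-SVP in the gas phase. Both changes at once give a barrier that comes to 29.2 kcal/mol above the separated molecules, in free energy (low modes after Grimme, 1 M) at ωB97M-V/def2-TZVP//B3LYP-D3(BJ)/def2-SVP in the gas phase.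

Where does the count start? So far I have counted from the separated molecules. The two partners can also form a complex, and that is a second zero. From there I get a barrier that comes to 20.9 kcal/mol above the complex of the two partners, in electronic energy at ωB97M-V/def2-TZVP//B3LYP-D3(BJ)/def2-SVP in the gas phase. In free energy I get a barrier that comes to 23.3 kcal/mol above the complex of the two partners, in free energy (harmonic, 1 atm) at ωB97M-V/def2-TZVP//B3LYP-D3(BJ)/def2-SVP in the gas phase.

One more check, on the gap between the two zeros. Counted from the complex of the two partners the barrier in electronic energy at B3LYP-D3(BJ)/def2-SVP in the gas phase is 8.2 kcal/mol higher than counted from the separated molecules. One caution: in a basis of this size each partner borrows the other's basis functions once the two are close, which lowers the complex and the transition state by a few kcal/mol against the separated molecules (basis-set superposition).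

Now the end of the path. The blind forecast of -31.0 kcal/mol for the reaction energy in electronic energy between the separate, relaxed molecules of the two sides at ωB97M-V/def2-TZVP//B3LYP-D3(BJ)/def2-SVP in the gas phase turned out 17.1 kcal/mol too high. I take a -48.1 kcal/mol reaction energy between the separate, relaxed molecules of the two sides, in electronic energy at ωB97M-V/def2-TZVP//B3LYP-D3(BJ)/def2-SVP in the gas phase. I find a -42.7 kcal/mol reaction energy between the minima at the two ends of the path, in electronic energy at ωB97M-V/def2-TZVP//B3LYP-D3(BJ)/def2-SVP in the gas phase. I note a -40.9 kcal/mol reaction energy between the minima at the two ends of the path, in electronic energy at B3LYP-D3(BJ)/def2-SVP in the gas phase.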